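In `N[CH:3]([OH:8])[CH3:5]` the carbon C3 carries four things: an amino group, the hydroxyl oxygen O8 with its hydrogen H8, the methyl carbon C5, and one hydrogen of its own. The partner `[H]/[N:7]=[N:6]\[H]` is a diazene in which N6 and N7 are joined by a double bond and each nitrogen bears one hydrogen. The products are `[NH2:7][NH:6][CH3:5]` and `N[CH:3]=[O:8]`. Reading the two sides against each other gives the bonds that change. N7-H8 forms and C5-N6 forms. H8-O8 breaks and C5-C3 breaks. C3-O8 rises to a double bond, and N6-N7 drops to a single bond. The reacting atoms H8, O8, C3, C5, N6 and N7 make up a ring of six atoms at the transition state.

From these structures the forecaster reasoned that a hydrogen could sit between two heavy atoms at small cost. It reasoned that a methyl group would have to bridge C3 and N6 in a crowded, five-coordinate-like arrangement. The forecaster judged that C5-C3 is a strong, nonpolar bond whose carbon would be a poor leaving group. The amino group on C3 and the emerging carbonyl were expected to help the departure of the methyl group, and the diazene was thought to take up both groups readily. The forecaster concluded that the transfer of a carbon group should still cost much more than the transfer of a hydrogen. Within the hydrogen transfer it expected H8-O8 to lengthen before N7-H8 had taken shape, since N7 should turn basic only as the carbon-carbon cleavage pushed charge onto the diazene. The forecaster assumed an energy release overall, since an amide carbonyl would be made and a weak pi bond would be traded for two sigma bonds. It expected the transition state to sit near the middle for that reason. A smooth passage with no hidden intermediate was expected as well.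

Two conventions come before the numbers: energies are given in electronic energy at B3LYP-D3(BJ)/def2-SVP in the gas phase, unless something else is named, and a barrier is counted from the complex of the two partners. Further, the bond orders are of Wiberg's kind, in the IAO basis.

How high does the six-membered ring lie? The calculation finds a barrier in electronic energy above the complex of the two partners at B3LYP-D3(BJ)/def2-SVP in the gas phase that comes to 52.6 kcal/mol. A single-point energy on the same geometry yields a barrier in electronic energy above the complex of the two partners at ωB97M-V/def2-TZVP//B3LYP-D3(BJ)/def2-SVP in the gas phase that comes to 65.3 kcal/mol. On the height of the barrier, the blind forecast of 52.0 kcal/mol for the barrier in electronic energy above the complex of the two partners at B3LYP-D3(BJ)/def2-SVP in the gas phase lies 0.6 kcal/mol under the calculated value and counts as a hit.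

Where on the path does this summit stand? The transition state comes at 42% of the stretch of the path in which the bonds change. The blind forecast that the transition state would be central holds: judged by how far the bond changes have come, the transition state is central.

The next thing to look at is the methyl carbon C5 between C3 and N6, and the hydrogen H8 between O8 and N7, just beyond the summit: 50% into the stretch of the path in which the bonds change, the electronic energy at B3LYP-D3(BJ)/def2-SVP in the gas phase stands at 46.6 kcal/mol above the complex of the two partners; N7-H8 is 1.08 Å long (bond order 0.67), C5-N6 is 2.32 Å long (0.54), H8-O8 is 1.40 Å long (0.22), C5-C3 is 2.34 Å long (0.19). As for the two bonds to H8, the blind forecast that H8-O8 would change before N7-H8 along the path does not hold: along the path H8-O8 and N7-H8 change together.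

What remains is the product end of the stretch, where the question is how the methyl carbon stands toward N6 and what is left of its tie to C3: 98% into the stretch of the path in which the bonds change, the electronic energy at B3LYP-D3(BJ)/def2-SVP in the gas phase stands at 3.7 kcal/mol below the complex of the two partners; N7-H8 is 1.02 Å long (bond order 0.85), C5-N6 is 1.71 Å long (0.93), H8-O8 is 1.77 Å long (0.07), C5-C3 is 2.65 Å long (0.01). Concerning the course of the whole path, the blind forecast that the path would run in one stage holds: along the path the bonds change in one stage.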